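`Br[C:9](=[CH2:8])[CH:5]=[O:2].CCO[CH:7]=[CH2:6]`

On the aldehyde side, bromine sits on C9, which stands next to the aldehyde carbon C5 and is double-bonded to the methylene end C8; on the alkene side, an ethoxy group sits on C7, which is double-bonded to the methylene end C6: `Br[C:9](=[CH2:8])[CH:5]=[O:2].CCO[CH:7]=[CH2:6]>>CCO[C@@H:7]1[CH2:8][C:9](Br)=[CH:5][O:2][CH2:6]1`. As drawn, from left to right, this step is a hetero-Diels-Alder reaction of a heterodiene with an alkene.

The heterodiene is `[CH2:8]=[C:9](Br)[CH:5]=[O:2]`, an aldehyde whose four-atom chain runs O2, C5, C9, C8. The alkene is `[CH2:6]=[CH:7]OCC`, ethyl vinyl ether. The product, `CCO[C@H:7]1[CH2:6][O:2][CH:5]=[C:9](Br)[CH2:8]1`, is a six-membered ring with one oxygen in it. Two bonds form. C8-C7 is a new bond from the methylene end of the heterodiene to the ethoxy-bearing carbon. O2-C6 is a new bond from the aldehyde oxygen to the methylene end of the alkene. C5-O2 drops to a single bond, and the aldehyde is gone. C8-C9 drops to a single bond, and C7-C6 drops to a single bond. C9-C5 rises to a double bond, and the product is a vinyl bromide with O2 on the other alkene carbon, C5. C7 is a stereocentre in the product, drawn as one configuration, with ethoxy, one hydrogen, C8 and C6 around it.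

Both levels are run on one set of geometries, from B3LYP-D3(BJ)/def2-SVP; all energies are electronic energies in the gas phase; a reaction energy is the difference between the separate, relaxed molecules of the two sides. For this step the calculation gives a reaction energy of -28.0 kcal/mol at B3LYP-D3(BJ)/def2-SVP and of -21.2 kcal/mol at B3LYP-D3(BJ)/def2-TZVP: a shift of +6.8 kcal/mol. For this class (174 counted steps), the median shift is +7.1 kcal/mol and eight of ten fall between +6.6 kcal/mol and +7.9 kcal/mol; this step, one of those counted, lies inside that span. On a further step of the class, the reaction energy at B3LYP-D3(BJ)/def2-TZVP is estimated as the one at B3LYP-D3(BJ)/def2-SVP plus 7.1 kcal/mol, with a margin of 0.8 kcal/mol (how far the span above reaches from its median); the margin is on the shift between the two levels alone, not on how accurate either level is. This step by the rule: -28.0 kcal/mol plus 7.1 kcal/mol comes to -20.9 kcal/mol; at B3LYP-D3(BJ)/def2-TZVP the calculation gives -21.2 kcal/mol; the difference, 0.3 kcal/mol, is inside the margin.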